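Start with what sits at the reacting atoms in the drawing: `C1C[N+:1]([O-:8])=[CH:9]C1.COC[C:6]#[N:2]>>COC[C:6]1=[N:2][C@H:9]2CCC[N:1]2[O:8]1`. As drawn, from left to right, this step is a 1,3-dipolar cycloaddition of a nitrone to a nitrile. The nitrone is a five-membered ring of N1, C9 and three methylene carbons. N1 carries O8 and the formal positive charge, and O8 carries the formal negative charge. C9, double-bonded to N1, bears one hydrogen and a ring methylene, and a second ring methylene sits on N1. The other molecule is methoxyacetonitrile: C6 is triple-bonded to N2, and on C6 stands a methylene bearing a methoxy group. N2 has no further substituent. The product is one bicyclic molecule with no formal charges. C9-N2 forms, joining the nitrile nitrogen to the nitrone carbon, and O8-C6 forms, joining the nitrone oxygen to the nitrile carbon. No bond is drawn as breaking outright. C9-N1 drops to a single bond, and N2-C6 is drawn double in the product. A new five-membered ring closes through N1, C9, N2, C6 and O8, and it shares the C9-N1 bond with the old ring. C9 now bears hydrogen, N1, N2 and a ring methylene, and is drawn as a stereocentre. Each reaction energy is taken between the separate, relaxed molecules of the two sides; the comparison is of electronic energies in the gas phase; the geometries come from B3LYP-D3(BJ)/def2-SVP and stay the same at both levels. From B3LYP-D3(BJ)/def2-SVP to B3LYP-D3(BJ)/def2-TZVP this step's reaction energy goes from -28.1 kcal/mol to -20.5 kcal/mol: a shift of +7.6 kcal/mol. Over 67 counted steps of this class, the shift has its median at +7.3 kcal/mol; +6.0 kcal/mol to +8.2 kcal/mol holds eight of ten; this step is among those counted and lies inside that span. For a further step of this class, the class's rule gives that step's reaction energy at B3LYP-D3(BJ)/def2-TZVP as the one at B3LYP-D3(BJ)/def2-SVP plus 7.3 kcal/mol, with a margin of 1.3 kcal/mol, as far as that span reaches from the median; it is the shift's spread that the margin measures: how near either level comes to the true value is another matter. On this step: -28.1 kcal/mol plus 7.3 kcal/mol gives -20.8 kcal/mol, where B3LYP-D3(BJ)/def2-TZVP gives -20.5 kcal/mol, 0.3 kcal/mol away, inside the margin.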